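`C/[N:7]=[CH:5]/[C:1](C1OCCO1)=[N+:2]=[N-:9]`

Next to the reacting atoms sit a methyl group on N7 and a dioxolane ring on C1, and the whole change is drawn as `C/[N:7]=[CH:5]/[C:1](C1OCCO1)=[N+:2]=[N-:9]>>C[n:7]1[cH:5][c:1](C2OCCO2)[n:2][n:9]1`. The step drawn here, read from left to right, is a ring closure of an alpha-diazoimine to a 1,2,3-triazole.

The reactant is an open chain with one ring hanging from it. N7 carries the methyl group and is joined by a double bond to C5, which carries one hydrogen. C5 is joined by a single bond to C1, the carbon of the diazo group. C1 has three neighbours: C5, N2 and the dioxolane carbon. That dioxolane is a five-membered ring of two oxygens and three carbons; the carbon bound to C1 stands between the two oxygens and bears one hydrogen, and the other two carbons are methylene groups joined to each other. The diazo group runs from C1 through N2 to N9, drawn with double bonds, with a formal positive charge on N2 and a formal negative charge on N9. N9 is the end of the chain and has N2 as its one neighbour. N7 and N9 stand at the two ends of the stretch N7, C5, C1, N2, N9.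

The bond that forms is N7-N9, and it closes the ring. With the ring written in alternating single and double bonds, N7-C5 and C1-N2 drop to single bonds and C5-C1 rises to a double bond. What is new in the product is the five-membered triazole ring of N7, C5, C1, N2 and N9, which carries no formal charges. On that ring N7 bears the methyl group, C5 its hydrogen and C1 the dioxolane ring.

Both barriers are electronic energies in the gas phase, counted from the reactant at its lowest located minimum, on geometries from B3LYP-D3(BJ)/def2-SVP. At B3LYP-D3(BJ)/def2-SVP this step's barrier is 9.2 kcal/mol, at ωB97M-V/def2-TZVP 9.2 kcal/mol: a move by 0.0 kcal/mol. The class's own record, 65 steps computed alike: a median move of +1.9 kcal/mol, eight of ten from +0.4 kcal/mol to +2.6 kcal/mol: this step lies under the lower end of that span. A next step of this class computed alike: its barrier at B3LYP-D3(BJ)/def2-SVP plus the class's median, give or take 1.5 kcal/mol, is what to expect at ωB97M-V/def2-TZVP: it held in eight of ten or more of these steps. This step's own sum, 11.1 kcal/mol, misses its barrier at ωB97M-V/def2-TZVP by 1.9 kcal/mol: more than the allowance; with nothing added the two barriers lie 0.0 kcal/mol apart; this step is one of the 65 steps counted.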